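Two bonds to make in `COC(=O)[C:2]#[N+:1][N-:3]C.CCC[C:7]#[N:8]>>CCC[c:7]1[n:3](C)[n:1][c:2](C(=O)OC)[n:8]1`: C2-N8 forms, joining the two molecules at one end, and N3-C7 forms at the other, with no bond drawn as breaking. C2-N1 and N8-C7 are triple bonds on the left of the arrow, and on the right each pair of atoms is still joined, now by a ring bond. The first molecule is a nitrile imine, an open chain of C2, N1 and N3. N1 carries the formal plus charge and N3 the formal minus charge. A methyl ester sits on C2, with its carbonyl carbon bonded directly to that atom, and N3 carries a single methyl group. The second molecule is butanenitrile, a plain cyano group of C7 and N8, with N8 at the open end and a straight propyl chain on C7, attached through its methylene end. New in the product is a five-membered ring of three nitrogens and two carbons, and the formal charges on N1 and N3 are gone.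

This reaction's class has a card (the numbers of one class's reactions, counted together), which rests on 55 reactions of our own computing; each is, as drawn, a 1,3-dipolar cycloaddition of a nitrile imine to a nitrile; all of them pair a nitrile imine with a nitrile whose cyano group stands on a saturated carbon or an aromatic ring, a cyanoformate ester, a carbamoyl cyanide, a sulfonyl cyanide, or an N,N-disubstituted cyanamide. Measured from the separated molecules, every barrier here is an electronic energy at ωB97M-V/def2-TZVP//B3LYP-D3(BJ)/def2-SVP in the gas phase. The barriers on the card centre on a median of 5.7 kcal/mol and, for eight of ten, stay between 2.1 kcal/mol and 8.5 kcal/mol. How far the median of the others carries as an estimate, the members show: left out in turn and given it, they are missed by 2.3 kcal/mol on the mean; for 47% of them it lies within two kcal/mol. For this reaction, left out of the count, the card says 5.6 kcal/mol. 9.5 kcal/mol is the barrier from this reaction's own calculation. Of the card's barriers eight in ten fill a range, and this one lies over its upper end. The estimate came out 3.9 kcal/mol too low, a miss larger than the card's mean error of 2.3 kcal/mol. At the saddle point, for C2-N8 eight of ten of the card's reactions have 1.96 Å to 2.38 Å, the card estimates 2.11 Å, and the calculation gives 2.06 Å; for N3-C7 eight of ten of the card's reactions have 2.14 Å to 2.70 Å, the card estimates 2.34 Å, and the calculation gives 2.51 Å. Of the two forming bonds, estimate and calculation have the same one as the longer: N3-C7.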